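Which bonds have to be made, and which have to change, on the way across `CC(C)[C:6](C)=[C:4]=O.COC[CH:8]=[O:9]>>COC[C@@H:8]1[C@@:6](C)(C(C)C)[C:4](=O)[O:9]1`?

The step drawn here, read from left to right, is a [2+2] cycloaddition of a ketene with a carbonyl compound to a beta-lactone.

Let us start with the bonds, since that is where the labels help you. Two bonds have to be made, and each joins one molecule to the other: C6-C8 forms, and C4-O9 forms. Two further bonds are affected: C6-C4 drops to a single bond, and C8-O9 drops to a single bond. Nothing marked in the equation breaks outright, and each of these two bonds keeps its atoms joined.

Now look at the molecules that carry those atoms. The ketene is `CC(C)[C:6](C)=[C:4]=O`. Its C4 is the central carbon, with one double bond to C6 and another to an oxygen that carries no label. That oxygen takes part in none of the listed bond changes. C6 is the outer carbon of the ketene, and it bears a methyl group and an isopropyl group, with no hydrogen on it.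

The partner is `COC[CH:8]=[O:9]`, an aldehyde. C8 is the aldehyde carbon, double-bonded to O9, and it bears one hydrogen and a methoxymethyl group. O9 has no other neighbour.

Read the pairing off the labels: the outer ketene carbon C6 is joined to the aldehyde carbon C8, and the central ketene carbon C4 is joined to the aldehyde oxygen O9.

The product is `COC[C@H:8]1[O:9][C:4](=O)[C@:6]1(C)C(C)C`, and what is new in it is a four-membered ring. The ring runs through C4, C6, C8 and O9. C4 is now a lactone carbonyl carbon, holding its double bond to the unlabelled oxygen. C6 now bears four carbon neighbours, and C8 bears O9, C6, its hydrogen and the methoxymethyl group. The drawing gives C6 and C8 each a defined configuration.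

Both barriers count from the separated molecules, at B3LYP-D3(BJ)/def2-SVP, with geometries and harmonic frequencies of that level, as ideal gases at 298.15 K and 1 atm each; in this class two molecules meet at the saddle point.

From electronic to Gibbs free energy a barrier adds three changes: zero-point energy, thermal enthalpy, and entropy times minus the temperature.

In electronic energy 20.2 kcal/mol, in free energy 35.5 kcal/mol: this reaction's correction comes to +15.3 kcal/mol.

Two molecules become one unit at the saddle point, so free motion turns into vibration: the entropy term alone comes to +14.5 kcal/mol.

Four in five of 380 counted reactions of the class show a correction from +13.6 kcal/mol to +15.1 kcal/mol, median +14.2 kcal/mol; here it lies over that range.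

For a further reaction of the class: its electronic barrier plus 14.2 kcal/mol, margin 0.9 kcal/mol: enough in at least four of five counted reactions.

20.2 kcal/mol plus 14.2 kcal/mol makes 34.4 kcal/mol; computed: 35.5 kcal/mol; the gap, 1.1 kcal/mol, lies outside the margin.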